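`[CuH:3]<-1<-2(<-[P:5](C)(CCC[P]2(C)C)C)<-[CH:1](=[CH2:4]1)C[C@]1(C(F)(F)F)OC(=O)Nc2ccc(Cl)cc21`

Next to the copper atom Cu3 sit three groups: the hydride H3, the alkene C1-C4 held side-on, and a pair of phosphorus atoms, one of them labelled P5. The step under discussion is this one: `[CuH:3]<-1<-2(<-[P:5](C)(CCC[P]2(C)C)C)<-[CH:1](=[CH2:4]1)C[C@]1(C(F)(F)F)OC(=O)Nc2ccc(Cl)cc21>>[Cu:3]<-1(<-[P:5](C)(CCC[P]1(C)C)C)[C@@H:1](C[C@]1(c2cc(ccc2NC(=O)O1)Cl)C(F)(F)F)[CH3:4]`. At the start Cu3 holds bis(dimethylphosphino)propane. Each phosphorus carries two methyl groups, and the propane chain between them forms a six-membered ring with Cu3.

What happens here is the shift of a hydride from copper to the end carbon of a bound alkene. That end carbon is C4, a terminal methylene. The inner alkene carbon, C1, carries a methylene link to a cyclic carbamate, a six-membered ring fused to a chlorinated benzene ring. The ring carbon at that link also bears a trifluoromethyl group and is a stereocentre. In the drawing C4-H3 forms while Cu3-H3 and Cu3-C4 break. In the product, C4 is a methyl group, and C1 is a new stereocentre held to Cu3 by a single bond, with the two phosphorus atoms still on the metal.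

The drawing leaves several questions open. Does the opposite orientation of the alkene enter the discussion? The direction of addition was set by the drawing and not found by the calculation, and the direction with Cu3 on C4 is not told here. Does the carbamate carbonyl compete for the hydride? Whether the hydride would take another group of the molecule first was not examined. Which spin state applies to the path? All three points were computed with paired spins, as a singlet.

The neural network potential OrbMol v2 yielded both energies and geometries; OrbMol v2 aims to copy ωB97M-V/def2-TZVPD; a small network trained at that level on similar steps corrected energies and geometries alike.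

How far has H3 travelled towards C4? At the transition state C4-H3 is 1.68 Å, after the step 1.09 Å. Has H3 already left the metal at the transition state? Cu3-H3 is 1.59 Å before the step and 1.60 Å at the transition state. What happens to the contact between the metal and the end carbon? Cu3-C4 is 2.18 Å before the step, 2.10 Å at the transition state and 2.92 Å after the step. What becomes of the alkene along the path? C1-C4 runs from 1.36 Å before the step to 1.42 Å at the transition state and to 1.53 Å after the step. After the step Cu3-C1 stands at 2.01 Å. Does the chelate stay in place on the copper? At the transition state Cu3-P5 is 2.24 Å, after the step 2.26 Å.

What does the passage cost, and where does it end?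

Barriers count from the starting minimum, in gas-phase electronic energy.

This step has a barrier that comes to 9.9 kcal/mol.

One starting conformer stands behind the barrier.

The second minimum sits 18.0 kcal/mol below the first. One caution belongs with these energies. The electronic energies contain no zero-point energy, and a hydrogen moves in this step.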